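Bonds first, and the step to read them from is this: `[Rh+:4]<-1<-2<-3<-4(<-[c]5([c]1(C)[c]4([c-]3(C)[c]25C)C)C)([O:6]C(=[O:5])C)[N:1](C(c1[cH:3]nn(-c2[nH]c3c(cc(c(c3)Cl)C(F)(F)F)n2)c1)=O)OC>>[Rh+:4]1<-2<-3<-4<-5(<-[c]6(C)[c]5(C)[c-]2([c]3(C)[c]64C)C)(<-[O:6]=C(C)[OH:5])[N:1](OC)C(=O)c2cn(-c3[nH]c4c(n3)cc(C(F)(F)F)c(c4)Cl)n[c:3]21`. By the drawing, Rh4-C3 and H3-O5 form, and C3-H3 breaks. The source of the structures and energies is OrbMol v2, a neural network potential. O5 and O6 are the two oxygens of the acetate, and H3 is the ring hydrogen on C3. The step is a metalation of an aromatic carbon by rhodium, with the proton passed to a bound carboxylate.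

Now for what sits on the metal. In the starting complex Rh4 carries pentamethylcyclopentadienyl and acetate. The third attachment is N1, an amide nitrogen carrying a methoxy group. The charges drawn on the metal and on its ring cancel, and the complex is neutral. The amide carbonyl hangs on a pyrazole ring, and C3 is the neighbouring ring carbon, with a ring nitrogen on its other side. The second ring nitrogen carries a benzimidazole with a chlorine and a trifluoromethyl group on its benzene ring. In the end form, Rh4, N1, the carbonyl carbon, the pyrazole carbon bearing it and C3 make a five-membered ring, and acetic acid sits on Rh4 through O6, with the former H3 on O5.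

The drawing leaves some things open. How near has the metal come to C3 by the saddle point? How far has H3 travelled on its way to O5? Does O6 stay on Rh4 throughout? What does the passage cost, and where does the end lie against the start?

On to the shape, metal and carbon first. At the saddle point Rh4-C3 measures 2.21 Å; it is 3.87 Å at the start and 2.01 Å at the end. Then the hydrogen. C3-H3 is 1.08 Å at the start and 1.33 Å at the saddle point. At the saddle point H3-O5 is 1.34 Å, at the end 0.98 Å. At the saddle point the angle C3-H3-O5 comes to 163°. Then the other contacts on the metal. Rh4-O6 is 2.07 Å at the start, 2.11 Å in the transition state and 2.18 Å at the end. Rh4-N1 stays at 2.05 Å throughout. The angle O6-Rh4-C3 is 98° at the saddle. The angle N1-Rh4-C3 passes from 79° at the saddle point to 78° at the end.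

Now the energies. OrbMol v2 approximates ωB97M-V/def2-TZVPD, and a small network taught at this level on similar steps corrected its electronic energies. The start is the form with one arm of the carboxylate free, and the cost of reaching it from the chelate is not counted. The scale is gas-phase electronic energy, from the starting form. The passage over the saddle point carries an 18.2 kcal/mol barrier. A single starting conformer stands behind the barrier. The end lies 1.7 kcal/mol above the start. Zero-point energy is left out of the electronic energies, and a hydrogen moves in this step.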